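The question to answer is what happens along the path of `CO[C:5]1=[C:1](OC(C)=O)[CH2:9][O:8][C:3](=O)[CH2:7]1>>CO[C:5]([C:1](OC(C)=O)=[CH2:9])=[CH2:7].O=[C:3]=[O:8]`, and where its transition state lies.

The reactant is a six-membered ring with one oxygen among its ring atoms. C5 carries a methoxy group and C1 carries an acetoxy group, and these two carbons share the double bond of the ring as drawn. Next to them stand two methylene groups: C7 is bonded to C5, and C9 is bonded to C1. C7 is also bonded to the carbonyl carbon C3, and C9 is also bonded to the ring oxygen O8. O8 is bonded to C3 in turn, which makes C3 and O8 the ester link of the ring.

Comparing the two sides of the reaction, two bonds must break: C7-C3 and C9-O8. Both are single bonds of the ring, one between two carbons and one between carbon and oxygen. The ring atoms C3 and O8 leave, and the carbonyl oxygen on C3 goes with them, as `O=[C:3]=[O:8]`. There O8-C3 rises to a double bond. In the remaining carbon chain, C7-C5 rises to a double bond, C1-C9 rises to a double bond, and C5-C1 drops to a single bond. The result is the diene `[CH2:7]=[C:5](OC)[C:1](=[CH2:9])OC(C)=O`, with C7 and C9 as its two methylene ends. The methoxy group stays on C5 and the acetoxy group stays on C1, and neither of their bonds to the chain is on the list of bonds that change.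

The step drawn here, read from left to right, is a retro-hetero-Diels-Alder loss of carbon dioxide from a 3,6-dihydro-2-pyranone to a diene.

Three things are open from the structures alone. How high is the barrier? Where on the path does the transition state lie? And do the two breaking bonds change together, or does one go ahead of the other?

To follow the path, two conventions are needed. The level is B3LYP-D3(BJ)/def2-SVP in the gas phase and the energies are given in electronic energy, unless something else is named; a barrier is counted from the minimum at the reactant end of the path. By bond order is meant the Wiberg bond order in the IAO basis.

The two bonds to look at are the ring bonds C7-C3 and C9-O8. 4% into the stretch of the path in which the bonds change, the electronic energy at B3LYP-D3(BJ)/def2-SVP in the gas phase stands at 12.4 kcal/mol above the minimum at the reactant end of the path; C7-C3 is 1.53 Å long (bond order 0.93), C9-O8 is 1.58 Å long (0.84).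

How high is the top of the climb? The calculation finds a 31.2 kcal/mol barrier in electronic energy above the minimum at the reactant end of the path at B3LYP-D3(BJ)/def2-SVP in the gas phase, beside a 36.0 kcal/mol barrier in electronic energy above the minimum at the reactant end of the path at ωB97M-V/def2-TZVP//B3LYP-D3(BJ)/def2-SVP in the gas phase.

Where does that top stand on the way from the ring to the two separate molecules? The transition state comes at 47% of the stretch of the path in which the bonds change, and judged by how far the bond changes have come, the transition state is central.

Now the question of sequence: do the two ring bonds go in one movement, and which of them moves ahead? Along the path the bonds change in one stage, and along the path C9-O8 changes before C7-C3. C9-O8 is further along than C7-C3 at the transition state. C9-O8 is half changed at 35% of the stretch of the path in which the bonds change, and C7-C3 is half changed at 65% of that stretch.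

Now back to the same two ring bonds, on the other side of the transition state, where the carbon dioxide unit and the carbon chain are the things to look at. 98% into the stretch of the path in which the bonds change, the electronic energy at B3LYP-D3(BJ)/def2-SVP in the gas phase stands at 9.6 kcal/mol above the minimum at the reactant end of the path; C7-C3 is 2.35 Å long (bond order 0.09), C9-O8 is 2.59 Å long (0.02). The point at 98% of that stretch is not the path's end: its energy stands 17.4 kcal/mol above the minimum at the product end of the path. For the step, the calculation gives a -7.8 kcal/mol reaction energy in electronic energy between the minima at the two ends of the path at B3LYP-D3(BJ)/def2-SVP in the gas phase.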